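One bond has to be made in `CC(=O)OCc1ccc[c:4]([N:8]=[N+:6]=[N-:5])[n:1]1>>CC(=O)OCc1ccc[c:4]2[n:8][n:6][n:5][n:1]12`, namely N1-N5, and no bond has to be broken outright. The reactant is a pyridine ring with substituents on both carbons flanking the ring nitrogen N1. On one side, C4 carries the azide group, attached through N8; on the other stands a methylene carbon bearing the acetate ester. The azide chain runs from N8 through N6 to the terminal N5; as drawn, N6 bears a formal positive charge and N5 a formal negative one. C4-N8 is drawn as a single bond from the ring to the chain, and N6-N5 as a double bond. N1 is bonded to two ring carbons and has no substituent of its own. The way from N5 back to N1 leads through N6, N8 and C4, so joining the two ends closes a ring of five atoms: N1, C4, N8, N6 and N5. Nothing enters and nothing leaves: one molecule turns into an isomer of itself. The product, `CC(=O)OCc1ccc[c:4]2[n:8][n:6][n:5][n:1]12`, has a tetrazole ring fused to the six-membered ring through N1 and C4, and N1 now has three ring bonds. In that drawing C4-N8 and N6-N5 are both bonds of the new ring, and the formal charges of the azide group are gone. The ester side chain holds none of the labelled atoms and stands outside the bonds that change.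

No structure was relaxed in a solvent: each number there rests on single points at the gas-phase geometries and is set against the gas phase; energies are electronic, at B3LYP-D3(BJ)/def2-SVP, the barrier counted from the minimum at the reactant end of the path; 0.5 kcal/mol or less counts as about the same. For this ring closure the calculation gives a barrier of 20.6 kcal/mol in the gas phase. With the conductor-like model, acetonitrile lowers the barrier by 1.4 kcal/mol; toluene lowers it by 0.7 kcal/mol. With SMD, acetonitrile lowers the barrier by 2.1 kcal/mol; toluene lowers it by 1.1 kcal/mol. The two continuum models part most for acetonitrile: SMD gives a barrier 0.7 kcal/mol lower than the conductor-like model. By charge is meant the IAO charge. The labelled atoms are the ring nitrogen N1, the ring carbon C4 and the three azide nitrogens N8, N6 and N5; at them N1-N5 forms, C4-N8 gains double-bond character and the bond order of N6-N5 goes down. The labelled atoms bear 0.36 e less charge, whatever its sign, at the transition state than at the reactant end of the path. Take 100 steps computed alike whose labelled atoms bear over 0.10 e less charge, signs aside, at the transition state: acetonitrile in the conductor-like model lowers the barrier in 31 of them, leaves it about the same in 36 and raises it in 33; this step is among the 31 with the lower barrier; in SMD acetonitrile lowers this step's barrier.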